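`C/[N+:7]([O-:1])=[CH:4]/c1ccc(F)cc1.FC(F)(F)OC[C:2]#[CH:3]`

A fluorophenyl ring stands on C4 and a methyl group on N7 of one reactant, and a methylene group carrying a trifluoromethoxy group stands on C2 of the other, as drawn in `C/[N+:7]([O-:1])=[CH:4]/c1ccc(F)cc1.FC(F)(F)OC[C:2]#[CH:3]>>C[N:7]1[O:1][CH:3]=[C:2](COC(F)(F)F)[C@@H:4]1c1ccc(F)cc1`. C3 is the alkyne end that bears a hydrogen, and C4 also bears one. As drawn, from left to right, this step is a 1,3-dipolar cycloaddition of a nitrone to an alkyne. Two new bonds form, C4-C2 and O1-C3, and the product holds a ring of five atoms: N7, O1, C3, C2 and C4. C4-N7 drops to a single bond, and C2-C3 drops to a double bond.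

The saddle point and the minima on both sides were optimised at B3LYP-D3(BJ)/def2-SVP, and every other level in this account is a single point on those geometries. How high is the barrier to these two new bonds? How far does that number differ from level to level on these structures? The setting, unless another is named: electronic energy, B3LYP-D3(BJ)/def2-SVP, the gas phase, with a barrier measured from the separated molecules.

Two levels keep the functional of the geometry's own level and change the basis set. For the first of them, with B3LYP-D3(BJ)/def2-SVP as the reference, B3LYP-D3(BJ)/6-31G(d)//B3LYP-D3(BJ)/def2-SVP moves the barrier, counted from the separated molecules, by no more than 0.7 kcal/mol, in electronic energy in the gas phase: the two values count as about the same. For the second, with B3LYP-D3(BJ)/def2-SVP as the reference, B3LYP-D3(BJ)/def2-TZVP//B3LYP-D3(BJ)/def2-SVP gives a barrier, counted from the separated molecules, that is 6.5 kcal/mol higher, in electronic energy in the gas phase. A second functional enters with the same two basis sets. With the first of these basis sets, with B3LYP-D3(BJ)/def2-SVP as the reference, M06-2X/6-31G(d)//B3LYP-D3(BJ)/def2-SVP moves the barrier, counted from the separated molecules, by no more than 1.0 kcal/mol, in electronic energy in the gas phase: the two values count as about the same. With the second, with B3LYP-D3(BJ)/def2-SVP as the reference, M06-2X/def2-TZVP//B3LYP-D3(BJ)/def2-SVP gives a barrier, counted from the separated molecules, that is 7.0 kcal/mol higher, in electronic energy in the gas phase. The last level brings a third functional, and with B3LYP-D3(BJ)/def2-SVP as the reference, ωB97M-V/def2-TZVP//B3LYP-D3(BJ)/def2-SVP gives a barrier, counted from the separated molecules, that is 5.1 kcal/mol higher, in electronic energy in the gas phase.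

For the barriers themselves, level after level on the same structures (the saddle point and the minima on both sides, from B3LYP-D3(BJ)/def2-SVP), the barrier in electronic energy above the separated molecules in the gas phase reads 5.7 kcal/mol at B3LYP-D3(BJ)/def2-SVP, 5.0 kcal/mol at B3LYP-D3(BJ)/6-31G(d), 12.2 kcal/mol at B3LYP-D3(BJ)/def2-TZVP, 6.7 kcal/mol at M06-2X/6-31G(d), 12.7 kcal/mol at M06-2X/def2-TZVP and 10.8 kcal/mol at ωB97M-V/def2-TZVP.

Now the reaction energies, in the same order of levels. The geometry's own level gives a reaction energy of -49.8 kcal/mol at B3LYP-D3(BJ)/def2-SVP in the gas phase, in electronic energy, between the separate, relaxed molecules of the two sides. The two single points with its functional give a reaction energy of -51.1 kcal/mol at B3LYP-D3(BJ)/6-31G(d)//B3LYP-D3(BJ)/def2-SVP in the gas phase, in electronic energy, between the separate, relaxed molecules of the two sides and a reaction energy of -41.4 kcal/mol at B3LYP-D3(BJ)/def2-TZVP//B3LYP-D3(BJ)/def2-SVP in the gas phase, in electronic energy, between the separate, relaxed molecules of the two sides. The second functional gives a reaction energy of -55.4 kcal/mol at M06-2X/6-31G(d)//B3LYP-D3(BJ)/def2-SVP in the gas phase, in electronic energy, between the separate, relaxed molecules of the two sides and a reaction energy of -47.2 kcal/mol at M06-2X/def2-TZVP//B3LYP-D3(BJ)/def2-SVP in the gas phase, in electronic energy, between the separate, relaxed molecules of the two sides. The third functional gives a reaction energy of -50.9 kcal/mol at ωB97M-V/def2-TZVP//B3LYP-D3(BJ)/def2-SVP in the gas phase, in electronic energy, between the separate, relaxed molecules of the two sides.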